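What the forecaster had in this case was the drawn structures, the bonds that change, the level, the medium and the question asked. It had no number from the calculation, so every energy and every distance at the saddle point lay outside its view. The step as drawn is `C1([C@H]2[C@](CCC1)([C:3](O)[C:9](=[CH:8][C@H]2OC(=O)/C=C/C=C/C=C/C)C=O)C)(C)C.[CH:6](C#N)=[CH2:2]>>C(=C\C=C\C(=O)O[C@@H]1[CH:8]=[C:9](C=O)[C@@:3]([CH2:2][CH:6]C#N)([C@]2(C)[C@@H]1C(C)(C)CCC2)O)/C=C/C`.

What happens here is an addition of a carbon radical to an alkene bearing an acceptor group.

In the substrate, C3 bears the hydroxyl group and the unpaired electron, and it is bonded to C9. C9 bears the formyl group and is joined to C8 by a double bond. The acrylonitrile has its terminal carbon C2 joined to C6, and C6 bears the cyano group. C3-C2 forms between the two sides, and the product carries its unpaired electron on C6.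

The forecaster reasoned that the hydroxyl oxygen would make C3 a good polar match for the alkene. It also reasoned that the radical would be strongly stabilized by delocalization across C3, C9 and C8. Addition should sacrifice that delocalization and leave only a radical stabilized by the cyano group. The forecaster concluded that the transition state should therefore lie later than for a simple alkyl radical. The angular methyl group on the ring-fusion carbon beside C3 was thought to add to the cost. Pyramidalization at C3 should likewise cost conjugation with the double bond. Contacts between the two partners should be partly lost at the transition state, which should add to the barrier as well. The forecaster judged that stabilization and these costs should together lift the barrier above that of an unhindered hydroxyalkyl radical. For C3-C2 at the saddle it expected a length typical of radical additions to alkenes, slightly shortened by the later character.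

For what comes next, barriers count from the partners' complex, as gas-phase electronic energy.

The source of geometries and energies is OrbMol v2, which is a neural network potential.

For this addition to C2, the calculation yields a barrier that comes to 20.1 kcal/mol. One arrangement and conformer of the partners was followed, and a lower one is not ruled out.

The blind guess of 12.0 kcal/mol for the barrier proved 8.1 kcal/mol too low.

The energy balance of the step appears as a 0.4 kcal/mol reaction energy from start to end of the path.

The geometry comes next, beginning in the ring of the substrate. The ring bond at the radical carbon has C9-C3 at 1.39 Å at the reactant end of the path, a C9-C3 distance of 1.47 Å in the transition state and a C9-C3 distance of 1.52 Å at the end of the path. Its neighbour in the ring has C8-C9 at 1.39 Å at the reactant end of the path, a C8-C9 distance of 1.34 Å at the saddle point and a C8-C9 distance of 1.33 Å at the path's end. In the acrylonitrile, the alkene bond has C2-C6 measuring 1.33 Å at the path's start, a C2-C6 distance of 1.38 Å at the saddle and a C2-C6 distance of 1.49 Å at the path's end.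

The bond between the two partners remains, and the calculation places it at a C3-C2 distance of 1.56 Å at the end of the path and a C3-C2 distance of 2.14 Å at the transition state.

The guess of 2.21 Å for C3-C2 ended up 0.07 Å too long. The potential was trained to match ωB97M-V in def2-TZVPD. A hydrogen bond that is not drawn joins a hydroxyl hydrogen of the substrate to a nitrile nitrogen of the acrylonitrile at the start.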